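`C[C@:6](C(F)(F)C(F)(F)F)([CH2:1][CH:4]=[CH2:2])[CH:5]=[CH2:8]>>C/[C:6](C(F)(F)C(F)(F)F)=[CH:5]\[CH2:8][CH2:2][CH:4]=[CH2:1]`

`C[C@:6](F)([CH2:1][CH:4]=[CH2:2])[CH:5]=[CH2:8]>>C/[C:6](F)=[CH:5]\[CH2:8][CH2:2][CH:4]=[CH2:1]`

As drawn, from left to right, either reaction is a Cope rearrangement.

One swap separates the two drawings: the pentafluoroethyl member has a pentafluoroethyl group on C6, and the fluoro member has a fluorine atom there. The rest of the skeleton is shared. In each reactant, C6 is a saturated carbon with four different substituents: the varied group, a methyl group, an allyl arm running C1, C4, C2, and a vinyl arm running C5, C8. Each reactant is an open-chain diene, with C2-C4 and C5-C8 as its double bonds. In both members, C2-C8 forms and C1-C6 breaks, and the reacting atoms C1, C4, C2, C8, C5 and C6 make up a ring of six atoms. C2-C4 drops to a single bond, as does C5-C8. C4-C1 rises to a double bond, as does C6-C5. The varied group therefore sits directly on a reacting atom, the carbon that gives up the bond to C1. It stays on C6 throughout, beside the methyl group. Each product is again an open-chain diene: C6 now carries those two substituents at one end of a double bond to C5, and C8 and C2 link C5 to a terminal C4-C1 double bond.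

Two barriers that lie 1.0 kcal/mol or less apart count as too close to call; the barriers are given in electronic energy, in the gas phase; the energies at both levels rest on the geometries optimised at B3LYP-D3(BJ)/def2-SVP; the two barriers have the same kind of zero: the reactant at its lowest located minimum.

For the pentafluoroethyl member the barrier at B3LYP-D3(BJ)/def2-SVP is 27.7 kcal/mol, for the fluoro member it is 33.5 kcal/mol, a gap of 5.8 kcal/mol with the pentafluoroethyl member as the lower.

At B3LYP-D3(BJ)/def2-TZVP one finds a barrier of 27.3 kcal/mol for the pentafluoroethyl member and of 33.4 kcal/mol for the fluoro member: the two lie 6.1 kcal/mol apart, and the pentafluoroethyl member has the lower barrier.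

With the change of level the pentafluoroethyl member's barrier moves by -0.4 kcal/mol and the fluoro member's by -0.1 kcal/mol; taken as the fluoro member's barrier less the pentafluoroethyl member's, the gap is +5.8 kcal/mol at B3LYP-D3(BJ)/def2-SVP and +6.1 kcal/mol at B3LYP-D3(BJ)/def2-TZVP, a move of 0.3 kcal/mol.

For the 249 pairs counted in this class, which 192 reactions make up, barriers move by 0.4 kcal/mol in the median, gaps by 0.3 kcal/mol, each taken without its sign; in eight of ten pairs the gap moves by 0.6 kcal/mol at most; 150 of the pairs have a gap that is called at B3LYP-D3(BJ)/def2-SVP: at B3LYP-D3(BJ)/def2-TZVP the order is kept in 140 of these, turned round in none and too close to call in 10; this pair is among those counted.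

With a further pair of the class in view, take the gap at B3LYP-D3(BJ)/def2-SVP as the estimate of the gap at B3LYP-D3(BJ)/def2-TZVP, usually to within 0.6 kcal/mol; a barrier by itself moves by 0.4 kcal/mol in the median, more than a gap (0.3 kcal/mol) but less than twice as far; these numbers are on the change of level alone, not on how true either level is.

This pair's gap moves by 0.3 kcal/mol, within the allowance of 0.6 kcal/mol; the pair's order holds: the pentafluoroethyl member has the lower barrier at B3LYP-D3(BJ)/def2-SVP and at B3LYP-D3(BJ)/def2-TZVP.

How often such an estimate holds was counted on some computed cases of the class; for further cases it may hold less often.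

B3LYP-D3(BJ)/def2-TZVP puts the barriers too low: on the same geometries ωB97M-V/def2-TZVP gives 34.7 kcal/mol for the pentafluoroethyl member and 39.9 kcal/mol for the fluoro member.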